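How much of the one new bond exists at the saddle point of the step `CC[C:4]#[N+:5][CH-:9]/[C:3](C)=[N:8]/c1cccnc1>>CC[c:4]1[n:5][cH:9][c:3](C)[n:8]1-c1cccnc1`? As drawn, from left to right, this step is a ring closure of a C-imidoyl nitrile ylide to an imidazole. The reactant is an open chain of five ring-forming atoms in the order C4, N5, C9, C3, N8. C4 carries an ethyl group and is drawn with a triple bond to the positively charged N5. C9 bears one hydrogen and the formal negative charge. C3 carries a methyl group and is drawn with a double bond to N8, and N8 carries a pyridyl group. C4 and N8 are the two ends of the chain, so C4-N8 closes the ring; it is the one bond that forms as drawn, and no bond breaks. The product holds a five-membered imidazole ring. In a drawing of that ring with localised bonds, C3-N8 drops to a single bond, C9-C3 rises to a double bond, and C4-N5 is a double bond. How close have C4 and N8 come at the saddle point, and what do the bonds inside the chain look like there?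

Charges are IAO charges and bond orders are Wiberg bond orders in the IAO basis, at B3LYP-D3(BJ)/def2-SVP. The optimised saddle point has a C4-N8 distance of 2.64 Å at the transition state, set beside a C4-N8 distance of 1.39 Å at the product end of the path. The new bond stands at a C4-N8 bond order of 0.15 at the transition state, and C4-N8 stands at 7% of its change in bond order. The saddle point is early. Along the chain, the calculation has a C9-C3 bond order of 1.19 at the transition state, a C4-N5 bond order of 2.13 and a C3-N8 bond order of 1.62. What happens to the charge on the two atoms that must bond? The nitrogen end has -0.33 e on N8 at the reactant end of the path and -0.34 e on N8 at the transition state. The carbon end has 0.05 e on C4 at the reactant end of the path and 0.11 e on C4 at the transition state.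

How high is the saddle point, and where does the step end? Here the level is ωB97M-V/def2-TZVP//B3LYP-D3(BJ)/def2-SVP in the gas phase, energies are told in electronic energy and a barrier is measured from the reactant at its lowest located minimum, save where something else is named. The climb comes out as a barrier of 0.7 kcal/mol at ωB97M-V/def2-TZVP//B3LYP-D3(BJ)/def2-SVP in the gas phase, in electronic energy, above the reactant at its lowest located minimum. The step ends with a reaction energy of -62.3 kcal/mol at ωB97M-V/def2-TZVP//B3LYP-D3(BJ)/def2-SVP in the gas phase, in electronic energy, between the reactant and the product, each at its lowest located minimum.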